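What becomes of this chain, with a trifluoromethyl group near one end and a fluorine at the other, and how high is the climb?

Let us take it patiently, starting from the drawing: `FC(F)(F)[C:8](=[CH2:3])/[CH:7]=[CH:2]/CCC/[CH:5]=[CH:6]/F>>FC(F)(F)[C:8]1=[CH:7][C@H:2]2CCC[C@@H:5]2[C@@H:6](F)[CH2:3]1`. C8 carries the trifluoromethyl group and stands between C3, a methylene end, and C7. C7 is double-bonded to C2, and C2 carries the three-carbon chain that runs to C5. C5 is double-bonded to C6, and C6 carries the fluorine. Two bonds form, C3-C6 and C2-C5. C8-C7 rises to a double bond, while C3-C8, C7-C2 and C6-C5 each drop to a single bond. The drawn product holds a six-membered ring fused to a five-membered ring.

As drawn, from left to right, this step is an intramolecular Diels-Alder reaction.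

Now, what would one expect from these structures alone? The forecaster reasoned that the trifluoromethyl group would drain electron density from the diene. It thought that the fluorine on C6 would neither strongly donate nor strongly withdraw. The forecaster judged that no polarised pairing would help the barrier. The forecaster expected help from the chain that holds the partners close, but it thought that reaching the needed geometry would cost something. On those counts the barrier should sit somewhat above that of the simplest parent case. The forecaster reasoned that the chain would pull C2 and C5 close, and that C2-C5 should change before C3-C6. It reasoned that the reaction would release energy, and that the transition state should be central. The forecaster concluded that both bonds would develop in one event with no intermediate, and that the path should run in one stage.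

Now to the calculation. What follows is electronic energy at B3LYP-D3(BJ)/def2-SVP in the gas phase, with each barrier counted from the minimum at the reactant end of the path, wherever nothing else is named. By bond order is meant the Wiberg bond order in the IAO basis.

Look at C3 and C6, and at C2 and C5: once 1% of the stretch of the path in which the bonds change lies behind, the electronic energy at B3LYP-D3(BJ)/def2-SVP in the gas phase has come to 11.4 kcal/mol above the minimum at the reactant end of the path; C3-C6 measures 2.70 Å (bond order 0.05), C2-C5 measures 2.62 Å (0.05).

Where does the transition state lie? The transition state comes at 43% of the stretch of the path in which the bonds change. As for its character, the blind forecast that the transition state would be central does not hold: judged by how far the bond changes have come at the transition state, 34% on average (under 40% early, over 60% late), the transition state is early; the per cent of the stretch says where it lies on the way, which is another measure.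

How high is it? The calculation puts the climb at a barrier of 26.8 kcal/mol at ωB97M-V/def2-TZVP//B3LYP-D3(BJ)/def2-SVP in the gas phase, in electronic energy, above the minimum at the reactant end of the path. Beside that stands a barrier of 21.9 kcal/mol at B3LYP-D3(BJ)/def2-SVP in the gas phase, in electronic energy, above the minimum at the reactant end of the path. The blind forecast of 28.0 kcal/mol for the barrier in electronic energy above the minimum at the reactant end of the path at B3LYP-D3(BJ)/def2-SVP in the gas phase proved 6.1 kcal/mol too high.

Do the two new bonds change together or one after the other? C3-C6 and C2-C5 are about equally far along at the transition state. C3-C6 has made half of its change by 51% of the stretch of the path in which the bonds change, and C2-C5 has made half of its change by 54% of that stretch. The blind forecast that C2-C5 would change before C3-C6 along the path stays open: the calculation does not settle it. The forecast that the path would run in one stage holds: along the path the bonds change in one stage.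

Now C3-C6 and C2-C5 again: once 49% of the stretch of the path in which the bonds change lies behind, the electronic energy at B3LYP-D3(BJ)/def2-SVP in the gas phase has come to 21.1 kcal/mol above the minimum at the reactant end of the path; C3-C6 measures 2.14 Å (bond order 0.47), C2-C5 measures 2.19 Å (0.42). From the point at 49% of that stretch the energy has 61.1 kcal/mol yet to fall to the minimum at the product end of the path. For the step the calculation gives a reaction energy of -40.0 kcal/mol at B3LYP-D3(BJ)/def2-SVP in the gas phase, in electronic energy, between the minima at the two ends of the path.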